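The bonds to be made and broken, called by their atom labels, are read from this drawing: `[CH:2]#[N+:4][NH-:8].C[Si](C)(C)O[CH:1]=[CH2:6]>>C[Si](C)(C)O[C@@H:1]1[NH:8][N:4]=[CH:2][CH2:6]1`. The step drawn here, read from left to right, is a 1,3-dipolar cycloaddition of a nitrile imine to an alkene. Two bonds form and none breaks: C2-C6 joins the carbon end of the nitrile imine to the methylene end of the alkene, and N8-C1 joins the nitrogen end of the nitrile imine to the alkene carbon that bears the oxygen. In the nitrile imine, C2 carries one hydrogen and a triple bond to N4, N4 has the formal plus charge, and N8 carries one hydrogen and the formal minus charge. In the alkene, C6 carries two hydrogens, and C1 carries one hydrogen and an oxygen that holds a trimethylsilyl group. C2-N4 is drawn triple on the left and double on the right, and C6-C1 drops to a single bond. The formal charges on N4 and N8 are gone from the product. The product has a five-membered ring running C1, N8, N4, C2, C6, and C1 is a stereocentre drawn with one configuration. Nothing was optimised in a solvent model: the gas-phase geometries are kept, and the energy in such a model is computed on them as they are; each barrier stands above the separated molecules; every barrier here is an electronic energy at B3LYP-D3(BJ)/def2-SVP. The barrier of this step is 3.7 kcal/mol in the gas phase, 5.2 kcal/mol in a conductor-like polarizable continuum model of toluene; that makes a shift of +1.5 kcal/mol. Among the steps counted for the class, 217 in all, the median of the shifts is +1.2 kcal/mol, and +0.8 kcal/mol to +1.7 kcal/mol is the span of eight in ten; this step is one of the counted; it lies within that span. For a further step that belongs to this class, its barrier in the gas phase plus 1.2 kcal/mol stands for the one in the conductor-like model of toluene; the margin that goes with the estimate is 0.5 kcal/mol, the farthest that the span runs from its median; the margin speaks of the shift alone and leaves open whether the continuum model is right. Taking this step as the case, 3.7 kcal/mol plus 1.2 kcal/mol is 4.9 kcal/mol; the barrier computed in the conductor-like model of toluene is 5.2 kcal/mol, so that 0.3 kcal/mol lies between the two, inside the margin; without the 1.2 kcal/mol of the rule the gap is 1.5 kcal/mol.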